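The bonds to be made and broken can be read from the labelled drawing: `Fc1cc(F)cc([C@@H:10]2[CH:2]=[CH:9][CH2:4][CH:1]=[CH:7]2)c1>>Fc1cc(F)cc(-[c:10]2[cH:2][cH:9][cH:4][cH:1][cH:7]2)c1.[H][H]`. The step drawn here, read from left to right, is a loss of dihydrogen from a cyclohexa-1,4-diene to an arene. H10-H4 is the one bond that forms, and it makes the small product molecule, dihydrogen. H10-C10 breaks at one ring carbon and C4-H4 breaks at the other. The reactant is a six-membered carbon ring with two double bonds and one aryl substituent, a phenyl ring with fluorine on both meta positions. C10 bears this aryl group, and H10 is its one hydrogen. C4 is a methylene carbon carrying H4 and a second hydrogen, with no other substituent. C2-C9 and C1-C7 are the two double bonds, one on each path around the ring from C10 to C4. The larger product molecule is a biaryl: a new benzene ring, built from the same six ring carbons, joined through C10 to the difluorophenyl ring. C10 bears no hydrogen there, and C4 bears one. C10-C2, C10-C7, C9-C4 and C4-C1 are drawn single in the reactant and gain double-bond character in the new ring.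

Both levels are run on one set of geometries, from B3LYP-D3(BJ)/def2-SVP; all energies are electronic energies in the gas phase; reaction energies are differences between the separate, relaxed molecules of the two sides. This step's reaction energy reads -5.1 kcal/mol at B3LYP-D3(BJ)/def2-SVP and -6.8 kcal/mol at B3LYP-D3(BJ)/def2-TZVP; that is a shift of -1.7 kcal/mol. For this class (117 counted steps), the shift has its median at -1.9 kcal/mol; -2.1 kcal/mol to -1.6 kcal/mol holds eight of ten; among those counted, this step lies inside that span. For a further step in this class, take 1.9 kcal/mol off the value at B3LYP-D3(BJ)/def2-SVP, and the result estimates that step's reaction energy at B3LYP-D3(BJ)/def2-TZVP, give or take 0.3 kcal/mol (how far that span reaches from its median); the margin is on the shift between the two levels alone, not on how accurate either level is. Applied to this step, the rule turns -5.1 kcal/mol into -7.0 kcal/mol (less 1.9 kcal/mol); the value computed at B3LYP-D3(BJ)/def2-TZVP is -6.8 kcal/mol; the two values lie 0.2 kcal/mol apart, inside the margin.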